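Start from the drawing: `CC(C)[C@]1(C)C[C@H:2]2[CH:9]=[CH:1][C@@H:6]1[C:7](=O)[O:3]2>>O=[C:7]=[O:3].CC(C)[C@]1(C)C[CH:2]=[CH:9][CH:1]=[CH:6]1`. As drawn, from left to right, this step is a retro-Diels-Alder loss of carbon dioxide from the bicyclic adduct of a 2-pyrone and an alkene. C6 carries one hydrogen and is bonded to the ring carbon that bears a methyl group and an isopropyl group; it is also bonded to C7, the carbonyl carbon of the ester group. C2 carries one hydrogen and is bonded to a ring methylene and to O3, the ester oxygen. C6 and C2 are the bridgeheads of the bicycle. The ester group, C7 and O3, spans them as a two-atom bridge, the alkene C1-C9 is a second two-atom bridge, and the methylene with the substituted carbon is a third. Two bonds break: C6-C7 and C2-O3. The ester bridge leaves as carbon dioxide, in which O3-C7 rises to a double bond. In the six-membered ring, C6-C1 rises to a double bond, C9-C2 rises to a double bond, and C1-C9 drops to a single bond. In the diene, the carbon with the methyl and isopropyl groups is bonded directly to the alkene carbon C6, and the methylene to the alkene carbon C2. Every barrier here is an electronic energy at B3LYP-D3(BJ)/def2-SVP; barriers are heights above the reactant at its lowest located minimum; the geometries are those optimised in the gas phase, and a solvent model enters by single-point energies on them. This step's barrier is 28.7 kcal/mol in a conductor-like polarizable continuum model of acetonitrile and 29.1 kcal/mol in the SMD (solvation model based on density) continuum model of acetonitrile; the shift with the change of model is +0.4 kcal/mol. Taking the 400 counted steps of the class together, the barrier shifts by a median of +0.3 kcal/mol, in eight of ten steps by +0.1 kcal/mol to +0.4 kcal/mol; this step is one of the counted; it lies at the upper edge of that span. As for a further step of this class, the class's rule gives that step's barrier in the SMD model of acetonitrile as the one in the conductor-like model of acetonitrile plus 0.3 kcal/mol; the margin that goes with the estimate is 0.2 kcal/mol (so far does the span reach from its median); that margin is on the change of model alone; at 0.2 kcal/mol the margin is over half of the median's 0.3 kcal/mol: the rule says which way the barrier shifts rather than how far. With this step's own numbers the rule reads 28.7 kcal/mol plus 0.3 kcal/mol, or 29.0 kcal/mol, beside 29.1 kcal/mol computed in the SMD model of acetonitrile; the gap, 0.1 kcal/mol, lies inside the margin; had nothing been added, 0.4 kcal/mol would lie between the two.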